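Look at what sits on the reacting atoms in `CC(=O)[C:4]([CH:6]=[CH2:7])=[CH2:8].c1cc(C[CH:2]=[O:3])co1>>CC(=O)[C:4]1=[CH:6][CH2:7][C@H:2](Cc2ccoc2)[O:3][CH2:8]1`. An acetyl group sits on C4, the inner carbon bonded to both C8 and C6. C6 carries one hydrogen, and C7 and C8 are plain methylene ends. On the other partner, C2 is an aldehyde carbon: it holds O3 by a double bond, one hydrogen, and a methylene link out to the furan ring.

As drawn, from left to right, this step is a hetero-Diels-Alder reaction of a diene with a heterodienophile. Two bonds form, C7-C2 and C8-O3. C2-O3 drops to a single bond, C4-C8 and C7-C6 drop to single bonds, and C6-C4 rises to a double bond. The new ring of the product has six atoms, with the acetyl group on C4 and the methylene link to the furan on C2. The transition state is endo, and the reacting atoms form a ring of six atoms there.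

Before I quote a barrier for a step like this, I want some plain questions answered. How high is it? From which starting point is it counted? How far does the figure move from one level of theory to another? And where does the step end up?

For what comes next, energies are given in electronic energy at ωB97M-V/def2-TZVP//B3LYP-D3(BJ)/def2-SVP in the gas phase and a barrier is counted from the separated molecules, unless something else is named. This step has a barrier of 18.0 kcal/mol at ωB97M-V/def2-TZVP//B3LYP-D3(BJ)/def2-SVP in the gas phase, in electronic energy, above the separated molecules.

Taken from the complex, the same saddle point has a barrier of 25.4 kcal/mol at ωB97M-V/def2-TZVP//B3LYP-D3(BJ)/def2-SVP in the gas phase, in electronic energy, above the complex of the two partners. How far apart do these two zeros lie at the level that gave the geometries? Counted from the complex of the two partners the barrier in electronic energy at B3LYP-D3(BJ)/def2-SVP in the gas phase is 9.3 kcal/mol higher than counted from the separated molecules. Keep basis-set superposition in mind: with a double-zeta basis, partners that sit close use each other's basis functions, so the complex and the saddle point both come out a few kcal/mol too low relative to the separated molecules.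

Now the level of theory: what does each one give for this saddle point? Keeping the structures of the saddle point and of the minima on both sides as B3LYP-D3(BJ)/def2-SVP gave them, the barrier in electronic energy above the separated molecules in the gas phase is 11.9 kcal/mol at B3LYP-D3(BJ)/def2-SVP, 16.1 kcal/mol at B3LYP-D3(BJ)/def2-TZVP, 18.1 kcal/mol at M06-2X/def2-TZVP and 18.0 kcal/mol at ωB97M-V/def2-TZVP. Each shift can be put in one line. Set against B3LYP-D3(BJ)/def2-SVP, B3LYP-D3(BJ)/def2-TZVP//B3LYP-D3(BJ)/def2-SVP raises the barrier, counted from the separated molecules, by 4.2 kcal/mol; both barriers are in electronic energy in the gas phase. Next, set against B3LYP-D3(BJ)/def2-SVP, M06-2X/def2-TZVP//B3LYP-D3(BJ)/def2-SVP raises the barrier, counted from the separated molecules, by 6.2 kcal/mol; both barriers are in electronic energy in the gas phase.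

Where does the step lead? The step shows a reaction energy of -18.8 kcal/mol at ωB97M-V/def2-TZVP//B3LYP-D3(BJ)/def2-SVP in the gas phase, in electronic energy, between the minima at the two ends of the path. It shows a reaction energy of -17.7 kcal/mol at B3LYP-D3(BJ)/def2-SVP in the gas phase, in electronic energy, between the minima at the two ends of the path.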